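`CC(C)[C:6]#[N+:9][C-:10](C)[CH:1]=[C:5](C)[CH3:3]`

A: H3-C6 forms and H3-C3 breaks in `CC(C)[C:6]#[N+:9][C-:10](C)[CH:1]=[C:5](C)[CH3:3]>>CC(C)/[CH:6]=[N:9]/[C:10](C)=[CH:1]\[C:5](C)=[CH2:3]`.

B: Read the rest of the drawing for me. What happens along the chain between those two carbons?

A: H3 leaves the methyl carbon C3 and lands on C6, the carbon triple-bonded to N9 in the reactant. Along the chain, C3-C5 rises to a double bond, C5-C1 drops to a single bond, C1-C10 rises to a double bond and C6-N9 drops from a triple to a double bond.

B: And the change between the two reactions?

A: One group, the group on C6. The member above carries isopropyl there. The second member carries difluoromethyl, `CC(C)=C[C-](C)[N+]#CC(F)F`, and everything else is drawn alike.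

B: Where does that group stand relative to the reacting atoms?

A: Directly on one of them. C6 is the atom that gains the bond to the former H3, and C3 lies at the other end of the chain.

B: Then three questions are open. How high is the barrier in each member? How far have H3-C6 and H3-C3 come at each transition state? What charge sits on C6 there?

A: For the energies, the level is ωB97M-V/def2-TZVP//B3LYP-D3(BJ)/def2-SVP in the gas phase, the energies are given in electronic energy and a barrier is counted from the reactant at its lowest located minimum, unless something else is named. For the barrier itself, going from the isopropyl member to the difluoromethyl member raises the barrier in electronic energy above the reactant at its lowest located minimum at ωB97M-V/def2-TZVP//B3LYP-D3(BJ)/def2-SVP in the gas phase by 1.9 kcal/mol, from 14.0 kcal/mol to 15.9 kcal/mol.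

B: Take the isopropyl member's transition state, then the difluoromethyl member's. Does H3-C6, the bond that touches the changed carbon, stand apart from H3-C3?

A: By bond order is meant the Wiberg bond order in the IAO basis, by charge the IAO charge, at B3LYP-D3(BJ)/def2-SVP. At the transition state of the isopropyl member, H3-C3 and H3-C6 are about equally far along. At the transition state of the difluoromethyl member, H3-C3 and H3-C6 are about equally far along. As for position along the path, the transition state is central in both members.

B: Now C6 itself, the carbon that carries the group. What charge does it hold in each?

A: The charge on C6 at the transition state of the difluoromethyl member, -0.04 e, is more negative than that at the transition state of the isopropyl member, 0.01 e.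

B: And the rest of the transition state, the hydrogen in flight and the carbon it leaves?

A: The two members are about the same in the mean share of their change in bond order that the two forming and breaking bonds have made, the charge on H3, the charge on C3 and the synchronicity, all at the transition state.

B: Where does the step end?

A: In `[CH2:3]=[C:5](C)/[CH:1]=[C:10](C)\[N:9]=[CH:6]\C(C)C` for the isopropyl member and `[CH2:3]=[C:5](C)/[CH:1]=[C:10](C)\[N:9]=[CH:6]\C(F)F` for the difluoromethyl member, each with the former H3 on C6 and a methylene end at C3. In the calculation, the reaction energy in electronic energy between the reactant and the product, each at its lowest located minimum at ωB97M-V/def2-TZVP//B3LYP-D3(BJ)/def2-SVP in the gas phase for the isopropyl member, -26.0 kcal/mol, and that for the difluoromethyl member, -25.6 kcal/mol, are about the same.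

B: One look at the level of the geometries: how do the two barriers stand there?

A: The barrier in electronic energy above the reactant at its lowest located minimum at B3LYP-D3(BJ)/def2-SVP in the gas phase for the difluoromethyl member, 12.3 kcal/mol, is higher than that for the isopropyl member, 10.8 kcal/mol.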